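We begin at the reactant end of the path, with two separate molecules on the board and every bond as drawn. The step we want to follow is `c1csc([C:3]#[N+:2][O-:7])c1.[CH2:6]=[CH2:4]>>c1csc([C:3]2=[N:2][O:7][CH2:4][CH2:6]2)c1`.

As drawn, from left to right, this step is a 1,3-dipolar cycloaddition of a nitrile oxide to an alkene.

Let us go round the left-hand molecule, `[O-:7][N+:2]#[C:3]c1cccs1`, atom by atom. A five-membered ring with one sulfur atom carries, on the carbon next to that sulfur, the chain of C3, N2 and O7. C3 is joined to N2 by a triple bond. N2 bears a formal positive charge, and O7, joined to N2 by a single bond, bears a formal negative charge. The right-hand molecule, `[CH2:6]=[CH2:4]`, has two carbon atoms, C4 and C6, joined by a double bond, with two hydrogens on each.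

Now we look across the arrow at `c1csc([C:3]2=[N:2][O:7][CH2:4][CH2:6]2)c1`. Two new bonds appear there: C3-C6 forms at one end of the chain, and O7-C4 forms at the other. C6-C4 drops to a single bond. C3-N2, triple on the left of the arrow, stands double on the right. The formal charges are gone from the drawing. The product holds a new ring of five atoms, made of three carbons, one nitrogen and one oxygen, beside the sulfur ring.

That is what the structures tell us, and now we walk the path with two conventions on the board. Here the level is B3LYP-D3(BJ)/def2-SVP in the gas phase, energies are told in electronic energy and a barrier is measured from the complex of the two partners, save where something else is named. The bond orders are of Wiberg's kind, in the IAO basis.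

We keep our eyes on the pair C3 and C6 and the pair O7 and C4. At 25% of the stretch of the path in which the bonds change, the electronic energy at B3LYP-D3(BJ)/def2-SVP in the gas phase is 12.3 kcal/mol above the complex of the two partners, with C3-C6 at 2.33 Å (bond order 0.19), O7-C4 at 2.43 Å (0.15).

How high does the path climb? The calculation gives a 13.1 kcal/mol barrier at B3LYP-D3(BJ)/def2-SVP in the gas phase, in electronic energy, above the complex of the two partners, beside a 15.7 kcal/mol barrier at ωB97M-V/def2-TZVP//B3LYP-D3(BJ)/def2-SVP in the gas phase, in electronic energy, above the complex of the two partners.

Where on the way does the transition state lie? 34% of the stretch of the path in which the bonds change lies before the transition state.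

And how far have C3-C6 and O7-C4 come at the transition state? At the transition state the two forming bonds stand, on average, at 27% of their change in bond order; under 40% counts as early and over 60% as late, so it is early; the per cent of the stretch measures something else, the place on the way. Along the path the bonds change in one stage.

Now we look at C3-C6 and O7-C4 once more. At 48% of the stretch of the path in which the bonds change, the electronic energy at B3LYP-D3(BJ)/def2-SVP in the gas phase is 10.5 kcal/mol above the complex of the two partners, with C3-C6 at 2.04 Å (bond order 0.51), O7-C4 at 2.22 Å (0.38).

The point at 48% of that stretch is not the path's end: its energy stands 50.6 kcal/mol above the minimum at the product end of the path. The step as a whole comes out with a -40.1 kcal/mol reaction energy at B3LYP-D3(BJ)/def2-SVP in the gas phase, in electronic energy, between the minima at the two ends of the path. This step's reaction energy is better taken from ωB97M-V/def2-TZVP, which on the same geometries gives -48.3 kcal/mol.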